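`C/[N+:3]([CH2-:9])=[CH:5]/C#N.CC(=O)[C:2](C)=[CH2:7]`

A cyano group on C5, a methyl group on N3, and an acetyl group and a methyl group on C2 are the substituents at or next to the reacting atoms of `C/[N+:3]([CH2-:9])=[CH:5]/C#N.CC(=O)[C:2](C)=[CH2:7]>>CC(=O)[C@:2]1(C)[CH2:9][N:3](C)[C@H:5](C#N)[CH2:7]1`. As drawn, from left to right, this step is a 1,3-dipolar cycloaddition of an azomethine ylide to an alkene. In the ylide `[CH2-:9]/[N+:3](C)=[CH:5]\C#N`, the reacting part is the three-atom chain C9, N3 and C5. C9 is a methylene carbon with the formal negative charge, N3 has the formal positive charge, and C5 has one hydrogen and a double bond to N3. The alkene `[CH2:7]=[C:2](C)C(C)=O` has its double bond between C2 and C7, and C7 is a methylene end. The product `CC(=O)[C@@:2]1(C)[CH2:7][C@@H:5](C#N)[N:3](C)[CH2:9]1` has no formal charges and contains a five-membered ring of four carbons and one nitrogen. Two bonds form, C5-C7 and C9-C2, and no bond breaks as drawn. C7-C2 drops to a single bond. The carbon-nitrogen double bond of the ylide is a single bond in the product, and the formal charges are gone. In the product, C2 has four carbon neighbours: C7, C9, the methyl carbon and the acetyl carbonyl carbon. C5 is bonded to N3, C7, the cyano carbon and one hydrogen. Both C2 and C5 are stereocentres, each drawn with a defined configuration. The geometries come from B3LYP-D3(BJ)/def2-SVP and stay the same at both levels; by reaction energy is meant the difference between the separate, relaxed molecules of the two sides; the energies are electronic, in the gas phase. This step's reaction energy reads -52.9 kcal/mol at B3LYP-D3(BJ)/def2-SVP and -45.8 kcal/mol at B3LYP-D3(BJ)/def2-TZVP; that is a shift of +7.1 kcal/mol. Within the class, over 449 counted steps, the shift has its median at +6.7 kcal/mol; +5.9 kcal/mol to +8.0 kcal/mol holds eight of ten; this step, one of those counted, lies inside that span. On a further step of the class, the estimate of the reaction energy at B3LYP-D3(BJ)/def2-TZVP is the value at B3LYP-D3(BJ)/def2-SVP plus 6.7 kcal/mol, with a margin of 1.3 kcal/mol, as far as that span reaches from the median; the margin is on the shift between the two levels alone, not on how accurate either level is. Worked on this step, -52.9 kcal/mol plus 6.7 kcal/mol makes -46.2 kcal/mol; at B3LYP-D3(BJ)/def2-TZVP the calculation gives -45.8 kcal/mol; the two values lie 0.4 kcal/mol apart, inside the margin. This step's reaction energy is better taken from ωB97M-V/def2-TZVP, which on the same geometries gives -60.0 kcal/mol.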